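Student: My paper quotes one barrier for this cycloaddition; how does that number look at the other levels of theory?

Tutor: Let us begin with the molecules themselves. The first partner is `Cl[C:4]#[N+:8][O-:3]`. Its carbon C4 carries a chlorine atom and is triply bonded to N8, which bears a formal positive charge; O3, at the other end, bears the formal negative charge. The second partner is `CC(C)OC(=O)[CH:5]=[CH2:6]`. Its alkene carbon C5 carries the isopropyl ester group, while C6 is a plain methylene end. The product is `CC(C)OC(=O)[C@H:5]1[C:4](Cl)=[N:8][O:3][CH2:6]1`, and comparing it with the starting molecules tells us what has to happen. C4-C5 forms and O3-C6 forms. C4-N8 drops to a double bond, and C5-C6 drops to a single bond. In the product the chlorine still stands on C4 and the ester still stands on C5, so the two substituted carbons end up as neighbours. At the saddle point the reacting atoms form a ring of five atoms, and the ester carbonyl group is s-cis to the reacting C5-C6 double bond.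

The structures say which bonds change. They leave open the questions you are asking. How high is the climb to this saddle point? How much energy does closing the two bonds set free? And what does each level make of the same structures?

To speak of energies we need a convention: barriers are counted from the separated molecules; unless something else is named they are given in electronic energy, in the gas phase, at B3LYP-D3(BJ)/def2-SVP. The geometry's own level comes before the others, and there the calculation finds a 2.1 kcal/mol barrier in electronic energy above the separated molecules at B3LYP-D3(BJ)/def2-SVP in the gas phase. For the whole step it gives a reaction energy of -51.3 kcal/mol in electronic energy between the separate, relaxed molecules of the two sides at B3LYP-D3(BJ)/def2-SVP in the gas phase.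

Now the single points, one level after another. The next level yields a 10.7 kcal/mol barrier in electronic energy above the separated molecules at M06-2X/def2-TZVP//B3LYP-D3(BJ)/def2-SVP in the gas phase. As for the difference, set against B3LYP-D3(BJ)/def2-SVP, M06-2X/def2-TZVP//B3LYP-D3(BJ)/def2-SVP raises the barrier, counted from the separated molecules, by 8.6 kcal/mol, both in electronic energy in the gas phase. Across the step, this level has a reaction energy of -53.8 kcal/mol in electronic energy between the separate, relaxed molecules of the two sides at M06-2X/def2-TZVP//B3LYP-D3(BJ)/def2-SVP in the gas phase.

The remaining level returns a 7.2 kcal/mol barrier in electronic energy above the separated molecules at ωB97X-D/6-311+G(d,p)//B3LYP-D3(BJ)/def2-SVP in the gas phase. Its result for the step as a whole is a reaction energy of -55.7 kcal/mol in electronic energy between the separate, relaxed molecules of the two sides at ωB97X-D/6-311+G(d,p)//B3LYP-D3(BJ)/def2-SVP in the gas phase. For the barrier, set against B3LYP-D3(BJ)/def2-SVP, ωB97X-D/6-311+G(d,p)//B3LYP-D3(BJ)/def2-SVP raises the barrier, counted from the separated molecules, by 5.1 kcal/mol, both in electronic energy in the gas phase.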